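How far along its path does the saddle point of this step lie, and where does it stand among the steps of its class?

At the reactant end of the path, where no bond has started to change, stand the pyrone `O=c1occcc1C(F)(F)F` and the alkyne `CC#COC`, and the whole step is drawn as `O=c1o[cH:7][cH:3][cH:4][c:2]1C(F)(F)F.CO[C:9]#[C:8]C>>CO[C:9]1=[C:8](C)[C@@H:7]2OC(=O)[C@@:2]1(C(F)(F)F)[CH:4]=[CH:3]2`. The step drawn here, read from left to right, is a Diels-Alder reaction of a 2-pyrone with an alkyne.

The answer starts with what each molecule brings. The pyrone is a six-membered ring of five carbons and one oxygen, and the ring carbon bonded to that oxygen carries the carbonyl group. Going round from the ring oxygen, the ring runs through C7, C3 and C4 to C2, and from C2 back to the carbonyl carbon. C7, C3 and C4 each carry one hydrogen. C7 is bonded to the ring oxygen. C2 carries the trifluoromethyl group and is bonded to the carbonyl carbon. The four carbons C7, C3, C4 and C2 make up the diene, with C3-C7 and C2-C4 as its double bonds and C4-C3 as the single bond between them. In the alkyne, the triple bond is C9-C8. C9 carries a methoxy group and C8 a methyl group, so neither alkyne carbon bears a hydrogen.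

Two bonds form: C2-C9 and C7-C8. The carbon with the methoxy group thus joins the carbon with the trifluoromethyl group, and the carbon with the methyl group joins the carbon with the ring oxygen. No bond breaks, and the other changes are changes of order. C2-C4 drops to a single bond, C3-C7 drops to a single bond, C4-C3 rises to a double bond, and C9-C8 goes from a triple bond to a double bond.

The product is `CO[C:9]1=[C:8](C)[C@H:7]2[CH:3]=[CH:4][C@:2]1(C(F)(F)F)C(=O)O2`. A new six-membered ring of carbons runs through C2, C9, C8, C7, C3 and C4. The ester group of the pyrone stays in place and spans C2 and C7 as a bridge. C2 now has four carbon neighbours: the trifluoromethyl carbon, the carbonyl carbon, C4 and C9. C7 carries its hydrogen, the ring oxygen, C3 and C8. The double bond C4-C3 has one hydrogen on each of its carbons, and the double bond C9-C8 carries the methoxy group and the methyl group.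

A bond's progress is the share made of its change in Wiberg bond order from end to end of the path; the energies, electronic, in the gas phase, at B3LYP-D3(BJ)/def2-SVP, count from the complex of the two partners. 24.6 kcal/mol up to the saddle point, -32.5 kcal/mol from end to end of the path. The saddle point has C2-C9 at 2.86 Å (bond order 0.13) and C7-C8 at 1.91 Å (bond order 0.51). 33%: so far, on the mean, the two forming bonds have come at the saddle point; over 234 steps of the class, computed alike, the median is 33%, and the middle eight tenths run from 31% to 35%: this step lies inside that span. Cut in two at their median reaction energy, -32.0 kcal/mol, these steps part so: the more downhill half has its saddle points at a median of 32%, the other half at 34%: in this class the bonds have come less far at the saddle points of the more downhill steps; this step is of the more downhill half. Beside two other classes computed alike, from the most downhill on, each with its median reaction energy and the median of how far the bonds have come at its saddle points: a 1,3-dipolar cycloaddition of an azomethine imine to an alkene, 126 steps: -37.4 kcal/mol, 31%; this step's class, 234 steps: -32.0 kcal/mol, 33%; a retro-Diels-Alder loss of an alkyne from a 7-oxanorbornadiene to a furan, 198 steps: +11.1 kcal/mol, 60%. Within 2 points of the median of this step's class: there lie eight of ten or more of its steps, and so much a next step of the class has to allow for; less far the more downhill that next step is.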